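The nitrone `CC/[CH:1]=[N+:3](/C)[O-:7]` carries an ethyl group on C1 and a methyl group on N3, with a formal positive charge on N3 and a formal negative charge on O7. The alkene `CCC[CH:2]=[CH2:5]` has a propyl group on C2, and C5 is a methylene end. The step as drawn is `CC/[CH:1]=[N+:3](/C)[O-:7].CCC[CH:2]=[CH2:5]>>CCC[C@@H:2]1[O:7][N:3](C)[C@@H:1](CC)[CH2:5]1`. The step drawn here, read from left to right, is a 1,3-dipolar cycloaddition of a nitrone to an alkene. Reading across, C1-C5 is a new bond, O7-C2 is a new bond, C1-N3 drops to a single bond and C5-C2 drops to a single bond. The product is a ring of five atoms, C1, C5, C2, O7 and N3, with the ethyl group on C1 and the propyl group on C2.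

The saddle point and the minima on both sides were optimised at B3LYP-D3(BJ)/def2-SVP in gas phase, and each other level here is a single point on those geometries. At the saddle point the reacting atoms form a ring of five atoms, in the endo arrangement, with propyl as the reference group.

Before I trust a barrier for this pair, I want some plain answers. How high is it at the geometry's own level? How far does the figure shift from one level to another? What does each level give for the reaction energy?

Unless the sentence names something else, read every energy as electronic energy at B3LYP-D3(BJ)/def2-SVP in the gas phase and every barrier as measured from the separated molecules. The starting point is a barrier of 9.6 kcal/mol above the separated molecules, in electronic energy at B3LYP-D3(BJ)/def2-SVP in the gas phase. The whole step carries a reaction energy that comes to -31.2 kcal/mol between the separate, relaxed molecules of the two sides, in electronic energy at B3LYP-D3(BJ)/def2-SVP in the gas phase.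

The first single point changes the basis set alone. It gives a barrier of 9.0 kcal/mol above the separated molecules, in electronic energy at B3LYP-D3(BJ)/6-31G(d)//B3LYP-D3(BJ)/def2-SVP in the gas phase. For the whole step the calculation has a reaction energy that comes to -32.7 kcal/mol between the separate, relaxed molecules of the two sides, in electronic energy at B3LYP-D3(BJ)/6-31G(d)//B3LYP-D3(BJ)/def2-SVP in the gas phase. From B3LYP-D3(BJ)/def2-SVP to B3LYP-D3(BJ)/6-31G(d)//B3LYP-D3(BJ)/def2-SVP the barrier, counted from the separated molecules, moves by 0.6 kcal/mol: the two values count as about the same; both barriers are in electronic energy in the gas phase.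

Now comes a different functional, with two basis sets in turn. The first pairing yields a barrier of 14.1 kcal/mol above the separated molecules, in electronic energy at M06-2X/6-311+G(d,p)//B3LYP-D3(BJ)/def2-SVP in the gas phase. Over the whole step the figure is a reaction energy that comes to -35.2 kcal/mol between the separate, relaxed molecules of the two sides, in electronic energy at M06-2X/6-311+G(d,p)//B3LYP-D3(BJ)/def2-SVP in the gas phase. From B3LYP-D3(BJ)/def2-SVP to M06-2X/6-311+G(d,p)//B3LYP-D3(BJ)/def2-SVP the barrier, counted from the separated molecules, rises by 4.5 kcal/mol; both barriers are in electronic energy in the gas phase.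

The second pairing brings a barrier of 15.9 kcal/mol above the separated molecules, in electronic energy at M06-2X/def2-TZVP//B3LYP-D3(BJ)/def2-SVP in the gas phase. Beside it stands a reaction energy that comes to -33.3 kcal/mol between the separate, relaxed molecules of the two sides, in electronic energy at M06-2X/def2-TZVP//B3LYP-D3(BJ)/def2-SVP in the gas phase. From B3LYP-D3(BJ)/def2-SVP to M06-2X/def2-TZVP//B3LYP-D3(BJ)/def2-SVP the barrier, counted from the separated molecules, rises by 6.3 kcal/mol; both barriers are in electronic energy in the gas phase.

Two further functionals remain, each with one basis set. The first of them gives a barrier of 12.7 kcal/mol above the separated molecules, in electronic energy at PBE0-D3(BJ)/def2-TZVP//B3LYP-D3(BJ)/def2-SVP in the gas phase. The whole step then carries a reaction energy that comes to -33.5 kcal/mol between the separate, relaxed molecules of the two sides, in electronic energy at PBE0-D3(BJ)/def2-TZVP//B3LYP-D3(BJ)/def2-SVP in the gas phase. From B3LYP-D3(BJ)/def2-SVP to PBE0-D3(BJ)/def2-TZVP//B3LYP-D3(BJ)/def2-SVP the barrier, counted from the separated molecules, rises by 3.1 kcal/mol; both barriers are in electronic energy in the gas phase.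

The final single point yields a barrier of 16.5 kcal/mol above the separated molecules, in electronic energy at ωB97X-D/def2-TZVP//B3LYP-D3(BJ)/def2-SVP in the gas phase. For the whole step it has a reaction energy that comes to -32.0 kcal/mol between the separate, relaxed molecules of the two sides, in electronic energy at ωB97X-D/def2-TZVP//B3LYP-D3(BJ)/def2-SVP in the gas phase. From B3LYP-D3(BJ)/def2-SVP to ωB97X-D/def2-TZVP//B3LYP-D3(BJ)/def2-SVP the barrier, counted from the separated molecules, rises by 6.9 kcal/mol; both barriers are in electronic energy in the gas phase.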